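Let us start with what the drawing tells us about the reacting atoms. We write the step as `COC[N:2]=[N+:5]=[N-:7].CO[C:1](C)=[CH2:8]>>COC[N:2]1[N:5]=[N:7][C@:1](C)(OC)[CH2:8]1`. The azide `COC[N:2]=[N+:5]=[N-:7]` carries a methoxymethyl group on N2, with N5 as its central nitrogen and N7 as its terminal one. In the alkene `[CH2:8]=[C:1](C)OC`, C1 bears a methyl group and a methoxy group, and C8 is a methylene end with neither of them. Reading across the arrow, we see two bonds form, N2-C8 and N7-C1, and the product `COC[N:2]1[CH2:8][C@@:1](C)(OC)[N:7]=[N:5]1` holds N2, N5, N7, C1 and C8 in a ring of five atoms. C8-C1 drops to a single bond, and N2-N5 drops to a single bond as well.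

As drawn, from left to right, this step is a 1,3-dipolar cycloaddition of an azide to an alkene.

We locate everything at one level: the saddle point and the minima on both sides are optimised at B3LYP-D3(BJ)/def2-SVP, and each further level we use is a single point on those geometries. At the saddle point the reacting atoms form a ring of five atoms. Two questions stand open for us. What does going to each of the other levels do to the barrier for this step? And how high does this one saddle point stand at each level?

Unless something else is named, barriers are counted from the separated molecules and given in electronic energy, in the gas phase, at B3LYP-D3(BJ)/def2-SVP.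

We take the levels one functional after another, beginning with the first on our list. From B3LYP-D3(BJ)/def2-SVP to M06-2X/6-311+G(d,p)//B3LYP-D3(BJ)/def2-SVP the barrier, counted from the separated molecules, rises by 6.0 kcal/mol; both barriers are in electronic energy in the gas phase. Turning to the other single point, from B3LYP-D3(BJ)/def2-SVP to PBE0-D3(BJ)/def2-TZVP//B3LYP-D3(BJ)/def2-SVP the barrier, counted from the separated molecules, rises by 4.9 kcal/mol; both barriers are in electronic energy in the gas phase.

With both shifts on the board, we write down the barriers themselves, in the same order. On the geometries optimised at B3LYP-D3(BJ)/def2-SVP, the saddle point's and those of the minima on both sides, the barrier in electronic energy above the separated molecules in the gas phase comes to 18.8 kcal/mol at B3LYP-D3(BJ)/def2-SVP, 24.8 kcal/mol at M06-2X/6-311+G(d,p) and 23.7 kcal/mol at PBE0-D3(BJ)/def2-TZVP.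

Now the reaction energies, which get a separate column on our board. What separates the two sides of the arrow at each level? For the azide and the alkene going to the ring product, the calculation gives a reaction energy that comes to -27.1 kcal/mol between the separate, relaxed molecules of the two sides, in electronic energy at B3LYP-D3(BJ)/def2-SVP in the gas phase. Next comes a reaction energy that comes to -30.4 kcal/mol between the separate, relaxed molecules of the two sides, in electronic energy at M06-2X/6-311+G(d,p)//B3LYP-D3(BJ)/def2-SVP in the gas phase. We end the column with a reaction energy that comes to -28.1 kcal/mol between the separate, relaxed molecules of the two sides, in electronic energy at PBE0-D3(BJ)/def2-TZVP//B3LYP-D3(BJ)/def2-SVP in the gas phase.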